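The alkyne `FC(F)C[C:8]#[CH:9]` has one hydrogen on its terminal carbon C9, and its inner carbon C8 bears a methylene group that links it to a difluoromethyl group. Its partner is boron trichloride, `Cl[B:4](Cl)[Cl:7]`, with three chlorine atoms on the boron B4, one of them labelled Cl7. The reaction as drawn is `FC(F)C[C:8]#[CH:9].Cl[B:4](Cl)[Cl:7]>>FC(F)C/[C:8](=[CH:9]/[B:4](Cl)Cl)[Cl:7]`. As drawn, from left to right, this step is a haloboration of an alkyne, boron and the halogen adding to one side over four centres. The product `FC(F)C/[C:8](=[CH:9]/[B:4](Cl)Cl)[Cl:7]` is one open-chain molecule, an alkenyl dichloroborane. On the product side, the new bond C9-B4 joins the terminal carbon to boron. The new bond C8-Cl7 places a chlorine atom on the inner carbon. B4-Cl7 breaks, and Cl7 passes from B4 to C8. C9-C8, a triple bond in the alkyne, drops to a double bond. In the product, C9 bears its hydrogen and B4, and B4 bears two chlorine atoms in addition to C9. C8 bears Cl7 and the methylene group. Across the double bond as drawn, Cl7 stands cis to B4, and the methylene group stands trans to B4.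

The geometries come from B3LYP-D3(BJ)/def2-SVP and stay the same at both levels; reaction energies are differences between the separate, relaxed molecules of the two sides; the energies are electronic, in the gas phase. This step's reaction energy reads -17.9 kcal/mol at M06-2X/def2-TZVP and -19.2 kcal/mol at ωB97M-V/def2-TZVP: a shift of -1.3 kcal/mol. For this class (62 counted steps), the same change of level shifts the reaction energy by -1.2 kcal/mol in the median, by -1.7 kcal/mol to -0.5 kcal/mol in eight of ten; this step, one of those counted, lies inside that span. For a further step in this class, take 1.2 kcal/mol off the value at M06-2X/def2-TZVP, and the result estimates that step's reaction energy at ωB97M-V/def2-TZVP, give or take 0.7 kcal/mol, as far as that span reaches from the median; it is the shift's spread that the margin measures: how near either level comes to the true value is another matter. This step by the rule: -17.9 kcal/mol less 1.2 kcal/mol comes to -19.1 kcal/mol; at ωB97M-V/def2-TZVP the calculation gives -19.2 kcal/mol, 0.1 kcal/mol away, inside the margin.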